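`CC(=O)[C:4](C)([CH3:6])[Se@:1](C)=[O:7]>>CC(=O)[C:4](C)=[CH2:6].C[Se:1][OH:7]`

`C[Se@:1](=[O:7])[C:4](C)(c1ccccc1)[CH3:6]>>C[Se:1][OH:7].C[C:4](c1ccccc1)=[CH2:6]`

Taken from left to right as drawn, each of the two reactions is a selenoxide syn elimination.

One change separates the two structures: the acetyl member has an acetyl group on C4 where the phenyl member has a phenyl group. Left-hand side of each: one molecule, a selenoxide. Se1 carries a methyl group and O7, and is bonded to C4; C4 also carries a methyl group, the changed group, and C6, a methyl carbon that holds H6. Right-hand side of each: two molecules. One is the alkene: C4 bears the changed group and a methyl group, and C6 is a methylene end. The other is a small selenium molecule, with Se1 bearing a methyl group and O7, and O7 bearing the former H6. Bond changes, for both members: H6-O7 is a new bond. H6-C6 breaks, and C4-Se1 breaks. C6-C4 rises to a double bond. Se1-O7 is drawn double on the left-hand side and single on the right-hand side. Where the changed group sits: on C4 on both sides, directly on an atom whose bonds change.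

Lower means further towards the negative; at 1.0 kcal/mol or less apart, two reaction energies are too close to call; what is compared throughout is the electronic reaction energy at B3LYP-D3(BJ)/def2-SVP; right-hand side less left-hand side, taken between the separate, relaxed molecules of the two sides: that is either member's reaction energy; the four numbers rest on the structures optimised in the gas phase.

The acetyl member's reaction energy in the gas phase amounts to 4.6 kcal/mol, the phenyl member's to 3.3 kcal/mol: the phenyl member is lower in reaction energy by 1.3 kcal/mol.

In a conductor-like polarizable continuum model of acetonitrile the reaction energy of the acetyl member is 4.6 kcal/mol and that of the phenyl member 4.1 kcal/mol: too close to call, the difference being 0.5 kcal/mol.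

Run the phenyl member's reaction forwards and the acetyl member's backwards, on paper: the energy of that exchange is the phenyl member's reaction energy less the acetyl member's.

Putting the conductor-like model of acetonitrile in place of the gas phase shifts the acetyl member's reaction energy by 0.0 kcal/mol and the phenyl member's by +0.8 kcal/mol; with its sign, the difference is -1.3 kcal/mol before and -0.5 kcal/mol after the change, 0.8 kcal/mol apart.

In this class, where 67 pairs of 71 reactions are counted, the median shift of a reaction energy is 1.1 kcal/mol in size, the median change of a difference 1.1 kcal/mol; eight in ten differences change by 1.7 kcal/mol or less; for the 49 pairs that can be ranked in the gas phase, the ranking in the conductor-like model of acetonitrile is the same in 40, reversed in none and too close to call in 9; this pair is one of the pairs counted for the class.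

For one more pair from the class, the difference in the gas phase serves as the estimate in the conductor-like model of acetonitrile, to within 1.7 kcal/mol eight times out of ten; of the 49 ranked pairs the ranking survives in 40; in this class one reaction energy alone shifts no more than a difference changes: 1.1 kcal/mol against 1.1 kcal/mol in the median; the 1.7 kcal/mol reflects how the differences scatter, not how accurate the continuum model is.

Held against that rule, this pair's difference changes by 0.8 kcal/mol, within the rule's 1.7 kcal/mol; in the gas phase the lower reaction energy belongs to the phenyl member; in the conductor-like model of acetonitrile the call is too close.

How often such an estimate holds was counted on some computed cases of the class; for further cases it may hold less often.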